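`CC(=O)[N-:6]/[N+:9](C)=[N:8]/C.COC(=O)C[C:1]#[CH:4]`

The bonds to be made and broken all lie among N6, N9, N8, C1 and C4 in `CC(=O)[N-:6]/[N+:9](C)=[N:8]/C.COC(=O)C[C:1]#[CH:4]>>COC(=O)C[C:1]1=[CH:4][N:8](C)[N:9](C)[N:6]1C(C)=O`. As drawn, from left to right, this step is a 1,3-dipolar cycloaddition of an azimine to an alkyne.

On the left stands the azimine, `C/[N:8]=[N+:9](\C)[N-:6]C(C)=O`, a chain of three nitrogens. Its N8 end carries a methyl group and is double-bonded to N9, the middle nitrogen, which carries a second methyl group and a formal positive charge. At the other end, N6 has a formal negative charge and carries an acetyl group through the carbonyl carbon. The alkyne, `[CH:4]#[C:1]CC(=O)OC`, is a small methyl ester with a terminal triple bond. C4 is the end carbon and bears a hydrogen. C1 bears a methylene group, and that methylene leads on to the ester carbonyl.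

On the right stands one neutral molecule, `COC(=O)C[C:1]1=[CH:4][N:8](C)[N:9](C)[N:6]1C(C)=O`. N8-C4 forms, which joins the methylated end nitrogen to the alkyne carbon with the hydrogen. N6-C1 forms, which joins the acetylated nitrogen to the alkyne carbon with the methylene group. N8-N9 drops to a single bond. C4-C1 is drawn as a triple bond in the alkyne and as a double bond in the product. The drawing shows no bond lost outright, and the formal charges on N6 and N9 are gone. The new ring has five members: three nitrogens in a row and two carbons.

Only the level of the energy changes: the geometries are those of B3LYP-D3(BJ)/def2-SVP; a reaction energy is the difference between the separate, relaxed molecules of the two sides; electronic energies in the gas phase are used throughout. This step's reaction energy reads -61.3 kcal/mol at B3LYP/def2-SVP and -71.0 kcal/mol at B3LYP-D3(BJ)/def2-SVP, a shift of -9.7 kcal/mol. Over 413 counted steps of this class, the shift has a median of -8.1 kcal/mol, eight of ten from -9.8 kcal/mol to -6.8 kcal/mol; this step is among those counted and lies inside that span. As to a further step of the class, the reaction energy at B3LYP-D3(BJ)/def2-SVP is estimated as the one at B3LYP/def2-SVP less 8.1 kcal/mol, allowing 1.7 kcal/mol, as far as that span reaches from the median; what the margin covers is the shift's spread among the counted steps, not the error of either level. Worked on this step, -61.3 kcal/mol less 8.1 kcal/mol makes -69.4 kcal/mol; the calculation at B3LYP-D3(BJ)/def2-SVP has -71.0 kcal/mol, 1.6 kcal/mol away, inside the margin. This step's reaction energy is better taken from ωB97M-V/def2-TZVP, which on the same geometries gives -68.5 kcal/mol.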